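The bonds at stake in `CN(C)C(=O)[C:1]1=[C:3](Cl)[CH2:7][S:8](=O)(=O)[CH2:5]1>>CN(C)C(=O)[C:1]([C:3](Cl)=[CH2:7])=[CH2:5].O=[S:8]=O` are C7-S8 and C5-S8, which break, and C7-C3, C1-C5 and C3-C1, which change their order. The step drawn here, read from left to right, is a cheletropic loss of sulfur dioxide from a 3-sulfolene to a diene. The reactant, `CN(C)C(=O)[C:1]1=[C:3](Cl)[CH2:7][S:8](=O)(=O)[CH2:5]1`, is a five-membered ring of four carbon atoms and one sulfur atom. Going round this ring from the sulfur, the atoms are S8, C5, C1, C3 and C7. S8 carries two oxygen atoms, each doubly bonded to it, and is joined to the ring carbons C5 and C7. Both of these are methylene carbons. The one carbon-carbon double bond of the ring lies between C1 and C3. C1 bears the dimethylamide group, attached through its carbonyl carbon, and C3 bears a chlorine atom. Each end of that double bond thus carries one group, and each of the neighbouring methylene carbons carries only its two hydrogen atoms.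

No new connection between atoms forms in this step: the carbon chain C5, C1, C3, C7 is already present in the ring. What happens is that C7-S8 breaks and C5-S8 breaks, so S8 departs from the carbon skeleton with its two oxygen atoms as sulfur dioxide, `O=S=O`. In the same step, C7-C3 rises to a double bond, C1-C5 rises to a double bond, and C3-C1 drops to a single bond. One ring molecule thereby gives two separate molecules. The open-chain product, `[CH2:7]=[C:3](Cl)[C:1](=[CH2:5])C(=O)N(C)C`, is a diene with methylene ends at C5 and C7. Its two inner carbons keep the groups they bore in the ring: the dimethylamide group stays on C1, and the chlorine atom stays on C3.

At B3LYP-D3(BJ)/def2-SVP in the gas phase: electronic energies, counted from the minimum at the reactant end of the path; a bond's progress is the share made of its change in Wiberg bond order between the path's two ends. 20.3 kcal/mol is the barrier, +3.1 kcal/mol the reaction energy. The saddle point in numbers: C7-S8 2.19 Å (bond order 0.41) and C5-S8 2.45 Å (bond order 0.29). There the two breaking bonds have come 54% of their way on the mean; in its class, 408 steps computed alike, the median is 54% and eight of ten lie between 50% and 58%: this step lies inside that span. Up to a reaction energy of +1.1 kcal/mol, their median, these steps make up the half with the lower reaction energies, with saddle points at a median of 54%; the other half at 55%: within a point of each other: in this class the two halves do not part; this step is of the half with the higher reaction energies. The 87 classes computed alike, cut in three by their median reaction energies: in the most downhill third (-107.9 kcal/mol to -31.5 kcal/mol) the classes' saddle points lie at a median of 27%, in the middle third at 39%, in the third at the uphill end (-9.5 kcal/mol to +39.7 kcal/mol) at 51%; this step's class, at +1.1 kcal/mol, is of the last third; for related steps textbooks know this direction, the more downhill the earlier the saddle point, as the Hammond postulate. A next step of this step's class has 4 points to allow for around the class's median: eight of ten or more of its steps keep within that. With the geometries unchanged, a better level, ωB97M-V/def2-TZVP, gives this step a barrier of 35.3 kcal/mol and a reaction energy of +15.3 kcal/mol. At ωB97M-V/def2-TZVP the median reaction energy for this step's class would be about +14 kcal/mol in place of +1.1 kcal/mol.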